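Two bonds form and two break in `[CH3:7][OH:6].C1CC[C:4](=[O:5])C1>>[CH2:7]=[O:6].C1CC[CH:4]([OH:5])C1`: H7-C4 and H6-O5 form, while H7-C7 and O6-H6 break. H7 travels from C7 to C4, and H6 travels from O6 to O5. C7-O6 rises to a double bond, and C4-O5 drops to a single bond. The step drawn here, read from left to right, is an uncatalysed transfer of two hydrogens from an alcohol to a carbonyl group.

As a synthetic chemist, I want one number for the climb, but what does that number count? Does it depend on the kind of energy? Does it depend on where the count begins?

For everything that comes next, the level is ωB97M-V/def2-TZVP//B3LYP-D3(BJ)/def2-SVP in the gas phase and the energies are given in electronic energy, unless something else is named; a barrier is counted from the separated molecules. On that footing, the step has a barrier in electronic energy above the separated molecules at ωB97M-V/def2-TZVP//B3LYP-D3(BJ)/def2-SVP in the gas phase that comes to 34.7 kcal/mol.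

Now take the kinds of energy one at a time. Zero-point motion brings us to a barrier in electronic energy with zero-point energy above the separated molecules at ωB97M-V/def2-TZVP//B3LYP-D3(BJ)/def2-SVP in the gas phase that comes to 32.5 kcal/mol. The next entry is a barrier in enthalpy above the separated molecules at ωB97M-V/def2-TZVP//B3LYP-D3(BJ)/def2-SVP in the gas phase that comes to 31.5 kcal/mol. Then comes a barrier in free energy (harmonic, 1 atm) above the separated molecules at ωB97M-V/def2-TZVP//B3LYP-D3(BJ)/def2-SVP in the gas phase that comes to 43.5 kcal/mol. Treating the low modes differently yields a barrier in free energy (low modes after Grimme, 1 atm) above the separated molecules at ωB97M-V/def2-TZVP//B3LYP-D3(BJ)/def2-SVP in the gas phase that comes to 44.0 kcal/mol.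

A standard state is the reference concentration at which a free energy is quoted, and for dissolved molecules that means a fixed molarity, where a gas is quoted at a fixed pressure. On the molar scale, the harmonic treatment yields a barrier in free energy (harmonic, 1 M) above the separated molecules at ωB97M-V/def2-TZVP//B3LYP-D3(BJ)/def2-SVP in the gas phase that comes to 41.6 kcal/mol. With the low modes treated differently, the step has a barrier in free energy (low modes after Grimme, 1 M) above the separated molecules at ωB97M-V/def2-TZVP//B3LYP-D3(BJ)/def2-SVP in the gas phase that comes to 42.1 kcal/mol.

Where should the count begin? The two partners have to meet before anything happens. From that meeting, the step has a barrier in electronic energy above the complex of the two partners at ωB97M-V/def2-TZVP//B3LYP-D3(BJ)/def2-SVP in the gas phase that comes to 42.3 kcal/mol.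

The method behind the geometries has its own gap between the two zeros. Counted from the complex of the two partners the barrier in electronic energy at B3LYP-D3(BJ)/def2-SVP in the gas phase is 11.5 kcal/mol higher than counted from the separated molecules. Keep basis-set superposition in mind: with a double-zeta basis, partners that sit close use each other's basis functions, so the complex and the saddle point both come out a few kcal/mol too low relative to the separated molecules.

Where does the step lead? The path has a 14.6 kcal/mol reaction energy in electronic energy between the minima at the two ends of the path at ωB97M-V/def2-TZVP//B3LYP-D3(BJ)/def2-SVP in the gas phase. The geometry method finds a 15.5 kcal/mol reaction energy in electronic energy between the minima at the two ends of the path at B3LYP-D3(BJ)/def2-SVP in the gas phase.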